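`C[c:9]1[n:10][n:5][cH:7][n:1][n:11]1.C[Si](C)(C)[C:8]#[CH:3]>>C[Si](C)(C)[C:8]1=[CH:3][C@:9]2(C)[N:10]=[N:5][C@H:7]1[N:1]=[N:11]2`

`C[c:9]1[n:10][n:5][cH:7][n:1][n:11]1.CC(C)(C)[C:8]#[CH:3]>>CC(C)(C)[C:8]1=[CH:3][C@@:9]2(C)[N:10]=[N:5][C@@H:7]1[N:1]=[N:11]2`

Read from left to right, both reactions drawn here are of one class: each is a Diels-Alder reaction of an azine with an alkyne.

The azine is common to the trimethylsilyl member and the tert-butyl member: a six-membered ring of four nitrogen atoms and two carbon atoms, in the sequence C9, N10, N5, C7, N1, N11. C9 carries a methyl group and C7 a hydrogen. The partner in each member is a terminal alkyne with the triple bond C3-C8, and C3 carries a hydrogen. Two bonds form, C9-C3 and C7-C8, and no bond breaks as drawn. C3-C8 drops to a double bond; C9-N10, N5-C7, C9-N11 and N1-C7 each drop to a single bond; N10-N5 and N11-N1 each rise to a double bond. The one group that is changed stands on C8, an atom that gains a bond: it is trimethylsilyl, attached through silicon, in the trimethylsilyl member, and tert-butyl, attached through its quaternary carbon, in the tert-butyl member. Each product is a bicycle with C9 and C7 as bridgeheads, linked by three two-atom bridges: C3-C8, N10-N5 and N11-N1. The methyl group remains on C9 and the changed group on C8.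

Two barriers that lie 1.0 kcal/mol or less apart count as too close to call; all barriers here come from one level, B3LYP-D3(BJ)/def2-SVP, in the gas phase; both kinds of energy are computed on one set of geometries, optimised at B3LYP-D3(BJ)/def2-SVP, with the harmonic frequencies from there; either member's barrier starts from the separated molecules; zero-point-corrected means that the zero-point energy of the harmonic vibrations is added to the electronic energy. In electronic energy the calculation gives 11.3 kcal/mol for the trimethylsilyl member and 13.6 kcal/mol for the tert-butyl member: the two lie 2.3 kcal/mol apart, and the trimethylsilyl member has the lower barrier. In the zero-point-corrected energy, the trimethylsilyl member has a barrier of 12.4 kcal/mol and the tert-butyl member one of 14.7 kcal/mol; between the two lies a gap of 2.3 kcal/mol, the trimethylsilyl member being the lower. Between electronic energy and the zero-point-corrected energy the two barriers move by +1.1 kcal/mol (the trimethylsilyl member) and +1.1 kcal/mol (the tert-butyl member); the gap, the tert-butyl member's barrier less the trimethylsilyl member's, stays at +2.3 kcal/mol: unchanged to the tenth. Among 50 counted pairs that 50 reactions of the class form, 1.2 kcal/mol is the median size of a barrier's move and 0.1 kcal/mol that of a gap's; eight of ten gaps move by 0.3 kcal/mol or less; where the gap is called in electronic energy, in 22 pairs, the order holds in the zero-point-corrected energy in 22, turns in none and is too close to call in none; the count takes in this pair too. When a further pair of the class is taken up, the gap in electronic energy carries over to the zero-point-corrected energy as it is, within 0.3 kcal/mol in eight cases of ten; a single barrier is another matter: its median move, 1.2 kcal/mol, is at least twice the gap's, 0.1 kcal/mol; these numbers leave aside how near the harmonic treatment comes to the truth. For this pair the gap's move is 0.0 kcal/mol: within the 0.3 kcal/mol that covers eight cases of ten; the pair's order holds: the trimethylsilyl member has the lower barrier in electronic energy and in the zero-point-corrected energy.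

How often such an estimate holds was counted on some computed cases of the class; for further cases it may hold less often.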